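Which bonds change in `FC(F)(F)[C:2]#[N+:7][O-:4].FC(F)(F)/[N:1]=[CH:8]/c1ccccc1>>FC(F)(F)[C:2]1=[N:7][O:4][C@H:8](c2ccccc2)[N:1]1C(F)(F)F`, and how high is the barrier of this step?

Start with the ring of five reacting atoms at the saddle point: C2, N7, O4, C8 and N1. As drawn, from left to right, this step is a 1,3-dipolar cycloaddition of a nitrile oxide to an imine.

Take the two molecules in turn. The nitrile oxide `FC(F)(F)[C:2]#[N+:7][O-:4]` supplies three of the reacting atoms, in the chain C2, N7, O4. C2 bears a trifluoromethyl group and is joined to N7 by a triple bond. N7 carries a formal positive charge. O4 is bonded to N7 by a single bond and carries a formal negative charge. The two ends of this chain are C2 and O4.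

The imine `FC(F)(F)/[N:1]=[CH:8]/c1ccccc1` supplies the other two reacting atoms, N1 and C8, joined by a double bond. N1 bears a second trifluoromethyl group, and C8 bears one hydrogen and a phenyl group. The bonds to these groups stay as drawn on both sides of the reaction.

Now the bonds themselves. Two bonds form, and each links one molecule to the other. C2-N1 forms between the carbon end of the nitrile oxide and the nitrogen of the imine. O4-C8 forms between the oxygen end of the nitrile oxide and the carbon of the imine. N1-C8 drops to a single bond, and the triple bond C2-N7 becomes a double bond.

The product `FC(F)(F)[C:2]1=[N:7][O:4][C@H:8](c2ccccc2)[N:1]1C(F)(F)F` has a new five-membered ring, closed by those two new bonds, and no formal charges remain on N7 and O4. N1 now bears three single bonds, to C2, to C8 and to its trifluoromethyl group. C8 has become a stereocentre, drawn as one of its two mirror forms.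

Both barriers count from the separated molecules, at B3LYP-D3(BJ)/def2-SVP, with geometries and harmonic frequencies of that level, as ideal gases at 298.15 K and 1 atm each; in this class two molecules meet at the saddle point. The Gibbs free energy of activation is the electronic barrier plus the changes in zero-point energy and thermal enthalpy, plus the entropy term, which is minus the temperature times the change in entropy. 6.3 kcal/mol in electronic energy, 20.8 kcal/mol in free energy: a correction of +14.5 kcal/mol. Two molecules become one unit at the saddle point, so free motion turns into vibration: the entropy term alone comes to +14.6 kcal/mol. Over 57 counted reactions of the class: a median of +13.4 kcal/mol, +11.7 kcal/mol to +14.5 kcal/mol for four in five; here it lies at the upper end of that range. What to try on a further reaction of the class: add 13.4 kcal/mol, allow a margin of 1.7 kcal/mol; at least four cases in five stayed inside that. Here: 19.7 kcal/mol by the sum, 20.8 kcal/mol by the calculation: 1.1 kcal/mol apart, inside the margin.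

How often such an estimate holds was counted on some computed cases of the class; for further cases it may hold less often.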